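`CC(=O)OC[CH2:1][C:5](=O)[N:3]=[N+:4]=[N-:7]>>CC(=O)OC[CH2:1][N:3]=[C:5]=O.[N:4]#[N:7]`

`O=[C:5]([N:3]=[N+:4]=[N-:7])[CH2:1]C1OCCO1>>[N:7]#[N:4].O=[C:5]=[N:3][CH2:1]C1OCCO1`

The pair shown is made of two reactions of a single class: each time, from left to right as drawn, a Curtius rearrangement.

The acetoxymethyl member and the 1,3-dioxolan-2-yl member share one reacting unit, made up of the five labelled atoms C1, C5, N3, N4 and N7. On the left-hand side of each stands a single molecule, an acyl azide, in which the methylene carbon C1 is bonded to the carbonyl carbon C5, and C5 carries the chain N3, N4, N7. On the right-hand side stand two molecules: an isocyanate, which holds C1, N3 and C5, and dinitrogen, built from N4 and N7. The right-hand side has one new bond between labelled atoms: C1-N3 forms. Two bonds are gone: C1-C5 breaks and N3-N4 breaks. C5-N3 rises to a double bond, and N4-N7 rises to a triple bond. The one group that is changed stands on C1. In the acetoxymethyl member it is a methylene carbon bearing the acetate oxygen; in the 1,3-dioxolan-2-yl member it is a five-membered ring with two oxygen atoms, bonded through the ring carbon between them. On each side the group sits on C1, an atom whose bonds change: on the left-hand side it is two bonds from C5, on the right-hand side two bonds from N3.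

The structures of reactants and products were optimised once, in the gas phase, and both media use them; only the medium changes; the reaction energies stay electronic and at B3LYP-D3(BJ)/def2-SVP; lower means more negative or less positive, and a lower member is named only where the two differ by more than 1.0 kcal/mol; both reaction energies are defined alike: the difference between the separate, relaxed molecules of the two sides, with the left-hand side subtracted. In the gas phase, -44.5 kcal/mol is computed as the reaction energy of the acetoxymethyl member, -45.8 kcal/mol as that of the 1,3-dioxolan-2-yl member; the 1,3-dioxolan-2-yl member's reaction energy is the lower of the two, by 1.3 kcal/mol. Taken in a conductor-like polarizable continuum model of acetonitrile, the reaction energy is -43.9 kcal/mol in the acetoxymethyl member's case and -45.6 kcal/mol in the 1,3-dioxolan-2-yl member's; the two differ by 1.7 kcal/mol, with the 1,3-dioxolan-2-yl member the lower. The 1,3-dioxolan-2-yl member's reaction energy less the acetoxymethyl member's equals the energy of an exchange on paper, in which the 1,3-dioxolan-2-yl member's reaction runs forwards and the acetoxymethyl member's backwards. The acetoxymethyl member's reaction energy shifts by +0.6 kcal/mol between the gas phase and the conductor-like model of acetonitrile; the 1,3-dioxolan-2-yl member's shifts by +0.2 kcal/mol; with its sign, the difference is -1.3 kcal/mol before and -1.7 kcal/mol after the change, 0.4 kcal/mol apart. From 203 reactions of this class 297 pairs were formed and counted: the median shift of a reaction energy is 0.6 kcal/mol in size, the median change of a difference 0.4 kcal/mol; eight in ten differences change by 0.9 kcal/mol or less; a lower member is named in the gas phase in 148 pairs; in the conductor-like model of acetonitrile that member stays lower in 124, gives way in none, and the call is too close in 24; this pair is one of the pairs counted for the class. For a pair of the class that was not counted, no correction is applied: the difference in the gas phase is taken over in the conductor-like model of acetonitrile, and eight times out of ten that misses by 0.9 kcal/mol or less; of the 148 ranked pairs the ranking survives in 124; single reaction energies are shifted more, but less than twice as much: 0.6 kcal/mol against 0.4 kcal/mol in the median; what is measured is the change of medium, not the error of the continuum model. The rule, applied to this pair, misses by 0.4 kcal/mol, within the 0.9 kcal/mol allowed; the ranking is the same both times: the 1,3-dioxolan-2-yl member lies lower in the gas phase and in the conductor-like model of acetonitrile.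

How often such an estimate holds was counted on some computed cases of the class; for further cases it may hold less often.

The gas-phase reaction energies are better taken from ωB97M-V/def2-TZVP, which on the same geometries gives -53.3 kcal/mol for the acetoxymethyl member and -55.1 kcal/mol for the 1,3-dioxolan-2-yl member.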